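Take a look at the starting structure, `Fc1cc(F)cc(/[C:2]([CH:4]=[CH2:10])=[CH:11]/[CH:7]=[CH:9]\[CH3:8])c1`, and read it outward from C2. C2 carries the difluorophenyl ring, a vinyl group made of C4 and C10, and a double bond to C11. From C11 the chain runs on through C7 to C9, with a double bond between C7 and C9, and it ends in the methyl carbon C8. That methyl carbon holds the atom you should watch, H8.

Where can H8 go? The drawing offers you two carbons along the conjugated chain: C2 itself, which bears the ring and the vinyl group, and C10, the free methylene end of the vinyl group.

Here is the one-five hydrogen shift, `C=C/[C:2](c1cc(F)cc(F)c1)=[CH:11]\[CH:7]=[CH:9]/[CH3:8]>>C=C[C@H:2](c1cc(F)cc(F)c1)/[CH:11]=[CH:7]\[CH:9]=[CH2:8]`. H8-C8 breaks and H8-C2 forms. C8-C9 rises to a double bond, and C7-C11 rises to a double bond as well. C9-C7 drops to a single bond, and C11-C2 drops to a single bond too.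

Now the one-seven hydrogen shift, `Fc1cc(F)cc(/[C:2]([CH:4]=[CH2:10])=[CH:11]/[CH:7]=[CH:9]\[CH3:8])c1>>Fc1cc(F)cc([C:2](=[CH:4]/[CH3:10])/[CH:11]=[CH:7]\[CH:9]=[CH2:8])c1`. H8-C8 breaks here too, and H8-C10 forms. C8-C9, C7-C11 and C2-C4 each rise to a double bond. C9-C7, C11-C2 and C4-C10 each drop to a single bond. Both paths break the same bond and differ in where H8 arrives.

What would you expect from the drawings alone? The forecaster reasoned that the one-five shift would turn C2 into a saturated centre and cut the ring and the vinyl group off from the diene. It expected that loss of conjugation to push the saddle point up. For the one-seven shift it expected a linearly conjugated triene, with conjugation gained and the barrier lowered further, but it was mistaken about the gain, since the reactant is already a linearly conjugated triene. The forecaster expected that the one-seven path would have the lower barrier, and it guessed a figure for the gap between the two.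

What follows is electronic energy at ωB97M-V/def2-TZVP on geometries from B3LYP-D3(BJ)/def2-SVP in the gas phase wherever nothing else is named, with each barrier counted from the reactant at its lowest located minimum. The blind forecast that the one-seven hydrogen shift to EZ-alkenes path would have the lower barrier holds: the barrier in electronic energy above the reactant at its lowest located minimum at ωB97M-V/def2-TZVP//B3LYP-D3(BJ)/def2-SVP in the gas phase on the one-seven hydrogen shift to EZ-alkenes path, 27.6 kcal/mol, is lower than that on the one-five hydrogen shift to Z-alkene path, 42.2 kcal/mol. On the width of the gap, the blind forecast of 9.0 kcal/mol for the gap by which the one-seven hydrogen shift to EZ-alkenes path would lie below the other, both barriers taken in electronic energy above the reactant at its lowest located minimum at ωB97M-V/def2-TZVP//B3LYP-D3(BJ)/def2-SVP in the gas phase, came out 5.6 kcal/mol too small.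

In the calculation, the barrier in electronic energy above the reactant at its lowest located minimum at ωB97M-V/def2-TZVP//B3LYP-D3(BJ)/def2-SVP in the gas phase of the one-seven hydrogen shift to EZ-alkenes path lies 14.6 kcal/mol below that of the one-five hydrogen shift to Z-alkene path. The one-seven hydrogen shift to EZ-alkenes path is favoured over the one-five hydrogen shift to Z-alkene path, of the paths computed. What of the products? The reaction energy in electronic energy between the separate, relaxed molecules of the two sides at ωB97M-V/def2-TZVP//B3LYP-D3(BJ)/def2-SVP in the gas phase on the one-seven hydrogen shift to EZ-alkenes path, 0.7 kcal/mol, is lower than that on the one-five hydrogen shift to Z-alkene path, 6.9 kcal/mol. For a second look at the barriers, the barrier in electronic energy above the reactant at its lowest located minimum at B3LYP-D3(BJ)/def2-SVP in the gas phase on the one-seven hydrogen shift to EZ-alkenes path, 21.7 kcal/mol, is lower than that on the one-five hydrogen shift to Z-alkene path, 40.6 kcal/mol.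

Now go to the transition states themselves. What does each one look like? One word on the measure of progress comes at this point: the bond orders are of Wiberg's kind, in the IAO basis, at B3LYP-D3(BJ)/def2-SVP.

Start with C2 as the receiving carbon: the optimised structure has lengths of 1.45 Å for H8-C2 and 1.44 Å for H8-C8 at the transition state of the one-five hydrogen shift to Z-alkene path. Turn to the bond orders there, and H8-C2 has made 48% of its change in bond order, while H8-C8 has made 53% of its change in bond order.

Now move to C10 as the receiving carbon, where the calculation has lengths of 1.37 Å for H8-C10 and 1.37 Å for H8-C8 at the transition state of the one-seven hydrogen shift to EZ-alkenes path. On the bond orders, H8-C10 has made 48% of its change in bond order, while H8-C8 has made 52% of its change in bond order. H8-C8 and H8-C10 are about equally far along at the transition state of the one-seven hydrogen shift to EZ-alkenes path.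

Where on the path do the two saddle points sit? The transition state is central in both paths.

That leaves you one bond to set side by side, the one both paths break. The share of its change in bond order that H8-C8 has made at the transition state of the one-five hydrogen shift to Z-alkene path, 53%, and that at the transition state of the one-seven hydrogen shift to EZ-alkenes path, 52%, are about the same. H8-C8 at the transition state of the one-seven hydrogen shift to EZ-alkenes path, 1.37 Å, is shorter than that bond at the transition state of the one-five hydrogen shift to Z-alkene path, 1.44 Å.

Does the H8-C8 distance at the transition state go along with the barrier here?

In this pair the lower barrier in electronic energy above the reactant at its lowest located minimum at ωB97M-V/def2-TZVP//B3LYP-D3(BJ)/def2-SVP in the gas phase goes with the shorter H8-C8 distance at the transition state.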